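Which bonds does the step `CC[C:9]#[N+:7][CH2-:8].C/[CH:2]=[N:1]/C>>CC[C:9]1=[N:7][CH2:8][N:1](C)[C@@H:2]1C` make and break, and what does the calculation say of its two sides? In `[CH2-:8][N+:7]#[C:9]CC` an ethyl group sits on C9, C8 is a methylene end with a formal negative charge, and N7 bears a formal positive charge. In `C/[CH:2]=[N:1]/C` C2 carries a methyl group and one hydrogen, and N1 carries a methyl group.

The step drawn here, read from left to right, is a 1,3-dipolar cycloaddition of a nitrile ylide to an imine.

The product side is the single molecule `CC[C:9]1=[N:7][CH2:8][N:1](C)[C@@H:2]1C`, with a five-membered ring made up of C9, N7, C8, N1 and C2. Two bonds are new. C9-C2 forms between the ethyl-bearing carbon and the methyl-bearing carbon of the imine. C8-N1 forms between the methylene end and the imine nitrogen. C2-N1 drops to a single bond. The triple bond at C9 appears as a double bond to N7, and the formal charges at N7 and C8 are gone. No bond breaks outright. C2 is a stereocentre in the product, drawn as one configuration.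

Throughout this class two molecules become one; the level is B3LYP-D3(BJ)/def2-SVP in the gas phase, for geometries and harmonic frequencies too; both reaction energies are differences between the separate, relaxed molecules of the two sides, product side less reactant side; free energies are for ideal gases at 298.15 K, each species at 1 atm. The electronic reaction energy of this step, -62.1 kcal/mol, becomes -42.6 kcal/mol in free energy: the correction amounts to +19.5 kcal/mol. Two molecules end as one, so free motion has turned into vibration: the entropy term alone comes to +15.2 kcal/mol; the rest of the correction, +4.3 kcal/mol, is zero-point energy and thermal enthalpy. Class aside, over 22,021 computed steps in which two molecules become one, none larger than 28 non-hydrogen atoms, the middle one of the corrections is +18.1 kcal/mol; four in five stay between +16.1 kcal/mol and +19.7 kcal/mol; for a step whose class is not counted, that gives: electronic reaction energy plus 18.1 kcal/mol, margin 2.0 kcal/mol. That margin comes from the classes counted, most of them cycloadditions, and does not hold for every class: many steps that join two molecules add only about 15 kcal/mol. Set apart as this class, 45 counted steps show a median correction of +19.3 kcal/mol, with +18.7 kcal/mol to +20.1 kcal/mol for four in five; this step lies inside that range. The reaction energy in free energy of a further step of this class is estimated by its electronic reaction energy plus 19.3 kcal/mol, the margin being 0.8 kcal/mol, that range's farthest reach from its median; the two margins come from how far the corrections scatter; the error of the level itself is in neither. On this step, by the count of molecules alone, -62.1 kcal/mol plus 18.1 kcal/mol gives -44.0 kcal/mol, 1.4 kcal/mol from the computed -42.6 kcal/mol: inside the count's margin of 2.0 kcal/mol. With the class's median instead, -62.1 kcal/mol plus 19.3 kcal/mol makes -42.8 kcal/mol, 0.2 kcal/mol away from the computed -42.6 kcal/mol, inside the class's margin of 0.8 kcal/mol; the nearer estimate is the class's.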